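In `C[C:3]#[N+:6][N-:9]/[CH:1]=[N:7]/c1cccc([N+](=O)[O-])c1>>C[c:3]1[n:6][n:9][cH:1][n:7]1-c1cccc([N+](=O)[O-])c1`, a methyl group sits on C3, an aryl ring with a nitro group sits on N7, and C1, between N9 and N7, carries one hydrogen. The step drawn here, read from left to right, is a ring closure of an N-imidoyl nitrile imine to a 4H-1,2,4-triazole.

One bond forms: C3-N7. The chain C3, N6, N9, C1 and N7 ends up as a ring, with the methyl group and the aryl ring as its substituents. The ring of the product has five members.

How close do C3 and N7 get at the top of the path? The optimised structure has a C3-N7 distance of 2.44 Å at the transition state, set against a C3-N7 distance of 1.39 Å at the product end of the path.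

How much bonding does that distance carry, and what has happened along the chain? Bond orders are Wiberg bond orders in the IAO basis and charges are IAO charges, at B3LYP-D3(BJ)/def2-SVP. In the calculation the new bond appears as C3-N7 with a bond order of 0.19 at the transition state. The chain around it carries C3-N6 with a bond order of 2.30, N9-C1 with a bond order of 1.29 and C1-N7 with a bond order of 1.60. C3-N7 stands at 12% of its change in bond order, and the transition state is early. The path has a single stage.

Does charge move on the two atoms that meet? The reactant has C3 with a charge of 0.12 e at the reactant end of the path and N7 with a charge of -0.36 e. Next to these stand C3 with a charge of 0.19 e at the transition state and N7 with a charge of -0.35 e.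

How high is the climb to this structure? Unless something else is named, barriers are counted from the minimum at the reactant end of the path and given in free energy (low modes after Grimme, 1 atm), in the gas phase, at PBE0-D3(BJ)/def2-TZVP//B3LYP-D3(BJ)/def2-SVP. The climb comes out as a barrier that comes to 6.2 kcal/mol in free energy (low modes after Grimme, 1 atm) above the minimum at the reactant end of the path at PBE0-D3(BJ)/def2-TZVP//B3LYP-D3(BJ)/def2-SVP in the gas phase.

Does a continuum medium move it? At B3LYP-D3(BJ)/def2-SVP, in electronic energy, the SMD (solvation model based on density) continuum model of acetonitrile in place of the gas phase moves the barrier, counted from the minimum at the reactant end of the path, by 0.9 kcal/mol: the two values count as about the same.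

Where does the step end? The path closes with a reaction energy of -46.7 kcal/mol in free energy (low modes after Grimme, 1 atm) between the minima at the two ends of the path at PBE0-D3(BJ)/def2-TZVP//B3LYP-D3(BJ)/def2-SVP in the gas phase.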